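Student: What has to happen, bond by bond, in `O=[N+]([O-])c1cccc(/[N:9]=[CH:8]/[CH:5]=[CH:7]\[CH3:4])c1>>O=[N+]([O-])c1cccc([NH:9]/[CH:8]=[CH:5]\[CH:7]=[CH2:4])c1`?

Tutor: H4-N9 has to form and H4-C4 has to break. Look at where H4 sits in the drawing: it starts on C4, the carbon of the methyl group, and it ends on N9, the nitrogen that carries the benzene ring with its nitro group in the meta position. Between these two atoms runs a chain of five atoms in all: N9, C8, C5, C7, C4. H4 therefore moves from one end of that chain to the other. The drawing changes inside the chain as well. C8-N9 drops to a single bond, C5-C8 rises to a double bond, C7-C5 drops to a single bond, and C4-C7 rises to a double bond. As drawn, from left to right, this step is a [1,5] sigmatropic shift of hydrogen from a methyl group, cis to the imine carbon and facing the lone pair of nitrogen, to the nitrogen of a 1-azadiene, giving a dienamine.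

That leaves several open questions. How far is H4 from its two neighbours at the saddle point? Which of its two bonds has come further? What happens meanwhile in the chain? Then, how high is the barrier, and where does the step end?

Start with the geometry. The optimised saddle point holds H4 between C4 and N9, with lengths of 1.34 Å for H4-N9 and 1.39 Å for H4-C4 at the transition state. For comparison, the reactant has an H4-C4 distance of 1.10 Å at the reactant end of the path, and the product has an H4-N9 distance of 1.02 Å at the product end of the path.

To follow how far each bond has come, we need a measure: charges are IAO charges and bond orders are Wiberg bond orders in the IAO basis. The two bonds to H4 stand with H4-N9 with a bond order of 0.43 at the transition state and H4-C4 with a bond order of 0.45. H4-N9 has made 48% of its change in bond order, and H4-C4 has made 52% of its change in bond order. H4-C4 and H4-N9 are about equally far along at the transition state. The calculation also reports a synchronicity of 0.96 at the transition state.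

Now the chain. One pair of its bonds stands with C8-N9 with a bond order of 1.47 at the transition state and C7-C5 with a bond order of 1.46. The other pair stands with C5-C8 with a bond order of 1.37 and C4-C7 with a bond order of 1.37.

What charge does H4 carry on its way across? The calculation sets H4 with a charge of 0.16 e at the reactant end of the path beside H4 with a charge of 0.21 e at the transition state.

Where on the path does all this lie? The saddle point is central, and along the path the bonds change in one stage.

Next comes the height of the step. Unless something else is named, barriers are counted from the minimum at the reactant end of the path and given in electronic energy, in the gas phase, at B3LYP-D3(BJ)/def2-SVP. In the calculation, on the geometries optimised at B3LYP-D3(BJ)/def2-SVP, the saddle point's and those of the minima on both sides, the barrier in electronic energy above the minimum at the reactant end of the path in the gas phase comes to 25.0 kcal/mol at B3LYP-D3(BJ)/def2-SVP, 30.3 kcal/mol at M06-2X/6-31G(d), 26.7 kcal/mol at ωB97X-D/def2-SVP and 28.4 kcal/mol at ωB97X-D/def2-TZVP.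

What of a surrounding medium? For that question, going from the gas phase to the SMD (solvation model based on density) continuum model of acetonitrile at B3LYP-D3(BJ)/def2-SVP, in electronic energy, moves the barrier, counted from the reactant at its lowest located minimum, by 0.8 kcal/mol: the two values count as about the same.

And where does the step end? The calculation closes it with a 0.0 kcal/mol reaction energy at B3LYP-D3(BJ)/def2-SVP in the gas phase, in electronic energy, between the minima at the two ends of the path.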